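Which bonds have to change in `Clc1cccc([C:6](=[O:1])[SiH3:2])c1>>Clc1cccc([C:6][O:1][SiH3:2])c1`? Si2-O1 forms. Si2-C6 breaks.

As drawn, from left to right, this step is a 1,2-shift of silicon from carbon to oxygen in an acylsilane.

What stands at the three reacting atoms in the reactant? C6 is the carbonyl carbon and has three neighbours: O1 through a double bond, Si2 through a single bond, and one carbon of a benzene ring. O1 is bonded to C6 alone. Si2 bears three hydrogens beside its bond to C6, and these make up the silyl group.

Where does the chlorine stand? It sits on the benzene ring, meta to the ring carbon that bears C6, with one ring carbon between the two substituted positions. The chlorine carries no label, and neither the carbon-chlorine bond nor any bond of the ring is among those that change.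

What happens to the bond between carbon and oxygen? C6-O1 drops to a single bond, as drawn. C6 and O1 remain joined, and the link between C6 and the benzene ring appears on both sides. The three hydrogens on Si2 also appear on both sides.

What is new in the product? The new bond Si2-O1 gives O1 two single bonds, to C6 and to Si2, so the silyl group now stands on oxygen. C6 is left with two neighbours, O1 and the ring carbon, and is drawn with no formal charge: it is a carbene carbon.

Gas phase, electronic energies, barriers from the reactant at its lowest located minimum; the geometries come from B3LYP-D3(BJ)/def2-SVP.

The barrier of this step: 28.9 kcal/mol at M06-2X/def2-TZVP; 28.7 kcal/mol at ωB97M-V/def2-TZVP; the move, -0.2 kcal/mol.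

That move has a median of -0.2 kcal/mol in its class (77 steps computed alike) and runs from -0.4 kcal/mol to 0.0 kcal/mol in eight of ten: this step lies inside that span.

The class's median move, -0.2 kcal/mol, is small: what counts on a next step of this class computed alike is the allowance: the barrier at M06-2X/def2-TZVP with the median added came within 0.2 kcal/mol of the barrier at ωB97M-V/def2-TZVP in eight of ten or more of these steps.

On this step itself 28.9 kcal/mol with the median added gives 28.7 kcal/mol, 0.0 kcal/mol from the 28.7 kcal/mol at ωB97M-V/def2-TZVP: within that allowance; taken as it is, the barrier at M06-2X/def2-TZVP misses that at ωB97M-V/def2-TZVP by 0.2 kcal/mol; this step is one of the 77 steps counted.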